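The question: which bonds change when these two molecules react, where does the transition state lie, and how high is the barrier? The answer starts at the reactant end of the path, with the two molecules on the left of this drawing: `N#Cc1cccc([C:3]#[N+:4][O-:5])c1.CC(=O)[C:7]#[CH:6]>>CC(=O)[c:7]1[o:5][n:4][c:3](-c2cccc(C#N)c2)[cH:6]1`. As drawn, from left to right, this step is a 1,3-dipolar cycloaddition of a nitrile oxide to an alkyne.

In the first molecule C3 carries a benzene ring, with a cyano group meta to it, and is joined to N4 by a triple bond; N4 holds a formal positive charge and O5, bonded to N4, a formal negative one. In the second molecule the triple bond C6-C7 links a terminal carbon, C6, which bears a hydrogen, to C7, which bears an acetyl group. On the right of the drawing the ring runs O5, N4, C3, C6, C7 and back to O5, and the product carries no formal charge. Two bonds form: C3-C6 and O5-C7. C3 keeps its benzene ring, C7 its acetyl group and C6 its hydrogen. The triple bonds C3-N4 and C6-C7 become ring bonds, and N4-O5 stands in the ring as well.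

In what follows, energies are given in electronic energy at B3LYP-D3(BJ)/def2-SVP in the gas phase and a barrier is counted from the complex of the two partners, unless something else is named. Throughout, by bond order is meant the Wiberg bond order in the IAO basis.

Where on the path does the transition state lie? 22% of the stretch of the path in which the bonds change lies before the transition state. At the transition state the two forming bonds stand, on average, at 19% of their change in bond order; under 40% counts as early and over 60% as late, so it is early; the per cent of the stretch measures something else, the place on the way. At that point the atoms to look at are C3 and C6, and O5 and C7: at 22% of the stretch of the path in which the bonds change, the electronic energy at B3LYP-D3(BJ)/def2-SVP in the gas phase is 17.6 kcal/mol above the complex of the two partners, with C3-C6 at 2.16 Å (bond order 0.29), O5-C7 at 2.45 Å (0.16).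

How high is the barrier? The calculation gives a barrier of 17.6 kcal/mol at B3LYP-D3(BJ)/def2-SVP in the gas phase, in electronic energy, above the complex of the two partners. Beside it stands a barrier of 19.7 kcal/mol at ωB97M-V/def2-TZVP//B3LYP-D3(BJ)/def2-SVP in the gas phase, in electronic energy, above the complex of the two partners.

Do C3-C6 and O5-C7 change together or one after the other? Along the path O5-C7 lags behind C3-C6. Bond by bond, C3-C6 is half changed at 40% of the stretch of the path in which the bonds change, and O5-C7 is half changed at 60% of that stretch. Along the path the bonds change in one stage.

Then the same two pairs of atoms come back into view, C3 with C6 and O5 with C7: at 97% of the stretch of the path in which the bonds change, the electronic energy at B3LYP-D3(BJ)/def2-SVP in the gas phase is 55.9 kcal/mol below the complex of the two partners, with C3-C6 at 1.47 Å (bond order 1.17), O5-C7 at 1.48 Å (1.03). From the point at 97% of that stretch the energy has 19.8 kcal/mol yet to fall to the minimum at the product end of the path. The step has a -75.7 kcal/mol reaction energy at B3LYP-D3(BJ)/def2-SVP in the gas phase, in electronic energy, between the minima at the two ends of the path.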